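Which bonds change in `COc1cc(/[CH:8]=[CH:4]/C(C)=O)oc(=O)c1C.C1[CH:5]=[CH:2][CH:3]=[CH:9]1.O=c1c(Nc2ccccc2)c(Nc2ccccc2)c1=O>>COc1cc([C@@H:8]2[C@@H:4](C(C)=O)[C@@H:9]3C[C@H:5]2[CH:2]=[CH:3]3)oc(=O)c1C.O=c1c(Nc2ccccc2)c(Nc2ccccc2)c1=O`, what does the transition state look like, and what is the barrier?

In the substrate, C8 and C4 are joined by a double bond. C8 carries a six-membered ring that holds a ring oxygen, a ring carbonyl group, a methoxy group and a methyl group. C4 carries an acetyl group. In the cyclopentadiene, C5 and C9 are the outer carbons of the diene unit and are linked through a methylene carbon, while C2 and C3 are its inner carbons. The diphenylsquaramide is drawn unchanged on both sides. Two bonds form: C8-C5 and C4-C9. C8-C4, C5-C2 and C3-C9 each drop to a single bond, and C2-C3 rises to a double bond. In kind, the step is a Diels-Alder reaction of an unsaturated carbonyl compound with a squaramide beside it.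

The forecaster had the drawings, the bonds that change, the method and what was asked, and no number. The forecaster reasoned that the diphenylsquaramide would bind the ketone oxygen and make that ketone a stronger acceptor. The forecaster reasoned that this binding would place more positive character on C8 and lower the acceptor orbital of the alkene. It concluded that C8 should be the main electrophilic site, with C8-C5 clearly shorter than C4-C9 at the transition state. The forecaster reasoned that the ring on C8 could pull the other way, but it judged that pull to be weaker than that of the bound ketone. It thought the ring on C8 might keep C8-C5 from becoming very short. It judged that a simple enone with cyclopentadiene should serve as the yardstick for the barrier. It reasoned that binding of the ketone should lower that barrier, and that the substitution on the alkene and the lost conjugation should raise it. It concluded that these effects should partly offset each other. Both energies and geometries stem from a neural network potential, OrbMol v2. The potential was built to copy ωB97M-V with def2-TZVPD. Energies and geometries both include a correction from a small network taught on like steps at the potential's target DFT level.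

The two forming bonds come out at 2.14 Å for C8-C5 and 2.31 Å for C4-C9 in the transition state. The forecast of 2.10 Å for C8-C5 was 0.04 Å too short. The guess of 2.60 Å for C4-C9 turned out 0.29 Å too long. The finished bonds show a C8-C5 separation of 1.57 Å at the product end and a C4-C9 distance of 1.58 Å at the product end of the path.

Wiberg bond orders come from GFN2-xTB. The optimised saddle point shows a C8-C5 bond order of 0.34 in the transition state and a C4-C9 bond order of 0.24. For the alkene of the substrate, the computation shows a C8-C4 bond order of 1.41. The diene unit of the cyclopentadiene shows a C5-C2 bond order of 1.44, a C2-C3 bond order of 1.40 and a C3-C9 bond order of 1.49.

What remains is the energy. The measure is gas-phase electronic energy, from the minimum on the reactant side; at the start of the path the molecules lie together as a single complex. The computed climb comes out as an activation barrier of 17.6 kcal/mol. The blind forecast of 15.0 kcal/mol for the barrier ended up 2.6 kcal/mol too low. The step closes with a reaction energy that comes to -20.0 kcal/mol between the minima at either end, with the products still together as one complex. The start is one located arrangement of the partners, in one conformer, which need not be the lowest. Not drawn is a hydrogen bond at all three points, from a hydrogen on nitrogen of the diphenylsquaramide to a carbonyl oxygen (two bonds from C4). The drawing leaves out a hydrogen bond from another hydrogen on nitrogen of the diphenylsquaramide to a carbonyl oxygen (two bonds from C4), present at the transition state and at the end.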